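`CO/[CH:5]=[CH:7]\[N:2](N)[NH2:8]`

Two bonds carry this step. C5-H8 forms, N8-H8 breaks. I start from `CO/[CH:5]=[CH:7]\[N:2](N)[NH2:8]`. H8 sits on N8. N8 is bonded to N2, N2 to C7, and C7 is double-bonded to C5, the carbon that also bears the methoxy group. The hydrogen leaves one end of this chain and arrives at the other.

I count the atoms involved at the saddle point: H8, N8, N2, C7, C5. The reacting atoms form a ring of five there.

Now the product, `CO[CH2:5]/[CH:7]=[N+:2](/N)[NH-:8]`. C5 has its new hydrogen. C7-C5 drops to a single bond. C7 is now drawn with a double bond to N2, which takes a formal positive charge. N8 keeps one hydrogen and takes a formal negative charge. The second amino group on N2 is untouched, and so is the methoxy group.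

That is the step as drawn. Now I need a height for it, and a height always belongs to some level. I fix the convention: what follows is electronic energy at B3LYP-D3(BJ)/def2-SVP in the gas phase wherever nothing else is named, with each barrier counted from the minimum at the reactant end of the path. The saddle point and the minima on both sides were optimised there. The other levels are single points on those structures.

My questions are these. How much does the barrier move when the dispersion term is taken away? How much does it move when I go to the other level with the other basis set? Which way does each shift go?

I take the dispersion term as my opening item. The calculation says that at B3LYP-D3(BJ)/def2-SVP, in electronic energy, the D3(BJ) dispersion term moves the barrier, counted from the minimum at the reactant end of the path, by 0.7 kcal/mol, which counts as about the same.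

Next the change of level. Here the calculation finds that set against B3LYP-D3(BJ)/def2-SVP, M06-2X/def2-TZVP//B3LYP-D3(BJ)/def2-SVP raises the barrier, counted from the minimum at the reactant end of the path, by 3.5 kcal/mol, both in electronic energy in the gas phase.

Those are the shifts. Now the heights themselves, in the same order of levels. The calculation gives this result: keeping the structures of the saddle point and of the minima on both sides as B3LYP-D3(BJ)/def2-SVP gave them, the barrier in electronic energy above the minimum at the reactant end of the path in the gas phase is 43.7 kcal/mol at B3LYP-D3(BJ)/def2-SVP, 44.4 kcal/mol at B3LYP/def2-SVP and 47.3 kcal/mol at M06-2X/def2-TZVP.

What about the two ends of the path, one against the other? I go through the levels once again. At the geometry's own level the calculation gives an 8.0 kcal/mol reaction energy in electronic energy between the minima at the two ends of the path at B3LYP-D3(BJ)/def2-SVP in the gas phase. With the dispersion term left out it gives an 8.7 kcal/mol reaction energy in electronic energy between the minima at the two ends of the path at B3LYP/def2-SVP//B3LYP-D3(BJ)/def2-SVP in the gas phase. For the remaining level it gives a 9.9 kcal/mol reaction energy in electronic energy between the minima at the two ends of the path at M06-2X/def2-TZVP//B3LYP-D3(BJ)/def2-SVP in the gas phase.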